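Question: for `Cl[c:1]1nc[cH:9][n:6][n:4]1.CCC(=O)C(C)(C)[C:3]#[CH:7]>>CCC(=O)C(C)(C)[c:3]1[cH:9]cn[c:1](Cl)[cH:7]1.[N:6]#[N:4]`, how high is the barrier, and how many numbers can that one word stand for?

Two bonds have to be made, C1-C7 and C9-C3, and two have to be broken, C1-N4 and N6-C9. The ring of `Cl[c:1]1nc[cH:9][n:6][n:4]1` gives up N4 and N6 as `N#N`, and C3 and C7 of `[CH:7]#[C:3]C(C)(C)C(=O)CC` enter the new ring of `CCC(=O)C(C)(C)[c:3]1[cH:9]cn[c:1](Cl)[cH:7]1`, with the chlorine still on C1 and the side chain on C3. Two things are open: how many kinetic steps this takes, and how high the saddle point lies above the starting molecules.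

As drawn, from left to right, this step is a Diels-Alder reaction of a triazine or pyridazine with an alkyne in which dinitrogen leaves in the same kinetic step. From the saddle point the path followed at this level leads down to the aromatic ring and dinitrogen and passes the bicyclic adduct's geometry without stopping at a minimum.

How high, then, is that saddle point? Unless the sentence names something else, read every energy as electronic energy at ωB97M-V/def2-TZVP on geometries from B3LYP-D3(BJ)/def2-SVP in the gas phase and every barrier as measured from the separated molecules. The calculation finds a 21.4 kcal/mol barrier at ωB97M-V/def2-TZVP//B3LYP-D3(BJ)/def2-SVP in the gas phase, in electronic energy, above the separated molecules.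

What happens to this number as the kind of energy changes? With zero-point energy counted, the step has a 22.4 kcal/mol barrier at ωB97M-V/def2-TZVP//B3LYP-D3(BJ)/def2-SVP in the gas phase, in electronic energy with zero-point energy, above the separated molecules. Enthalpy brings a 21.8 kcal/mol barrier at ωB97M-V/def2-TZVP//B3LYP-D3(BJ)/def2-SVP in the gas phase, in enthalpy, above the separated molecules. Turning to free energy, the calculation arrives at a 36.6 kcal/mol barrier at ωB97M-V/def2-TZVP//B3LYP-D3(BJ)/def2-SVP in the gas phase, in free energy (harmonic, 1 atm), above the separated molecules. The treatment of the low modes makes it a 37.1 kcal/mol barrier at ωB97M-V/def2-TZVP//B3LYP-D3(BJ)/def2-SVP in the gas phase, in free energy (low modes after Grimme, 1 atm), above the separated molecules.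

A standard state for dissolved molecules names the fixed concentration to which their free energy is referred, in place of a fixed pressure. On that footing, the harmonic form stands at a 34.7 kcal/mol barrier at ωB97M-V/def2-TZVP//B3LYP-D3(BJ)/def2-SVP in the gas phase, in free energy (harmonic, 1 M), above the separated molecules, and the low-mode form at a 35.2 kcal/mol barrier at ωB97M-V/def2-TZVP//B3LYP-D3(BJ)/def2-SVP in the gas phase, in free energy (low modes after Grimme, 1 M), above the separated molecules.

What do other levels give on the same geometries? Side by side, with the saddle point and the minima on both sides kept as optimised at B3LYP-D3(BJ)/def2-SVP, the barrier in electronic energy above the separated molecules in the gas phase comes to 17.3 kcal/mol at B3LYP-D3(BJ)/def2-SVP, 28.1 kcal/mol at B3LYP/6-31G(d), 18.0 kcal/mol at M06-2X/6-31G(d), 24.9 kcal/mol at ωB97X-D/def2-TZVP and 21.4 kcal/mol at ωB97M-V/def2-TZVP. Against the level of the geometries themselves, in electronic energy in the gas phase, the change from B3LYP-D3(BJ)/def2-SVP to B3LYP/6-31G(d)//B3LYP-D3(BJ)/def2-SVP raises the barrier, counted from the separated molecules, by 10.8 kcal/mol. Likewise, in electronic energy in the gas phase, the change from B3LYP-D3(BJ)/def2-SVP to M06-2X/6-31G(d)//B3LYP-D3(BJ)/def2-SVP moves the barrier, counted from the separated molecules, by 0.7 kcal/mol: the two values count as about the same. In the same comparison, in electronic energy in the gas phase, the change from B3LYP-D3(BJ)/def2-SVP to ωB97X-D/def2-TZVP//B3LYP-D3(BJ)/def2-SVP raises the barrier, counted from the separated molecules, by 7.6 kcal/mol.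

Which way does a continuum solvent move the barrier? The barrier, counted from the separated molecules, rises by 2.0 kcal/mol on the way from the gas phase into a conductor-like polarizable continuum model of acetonitrile, at B3LYP-D3(BJ)/def2-SVP, in electronic energy. Under the second model of that solvent, the barrier, counted from the separated molecules, rises by 2.9 kcal/mol on the way from the gas phase into the SMD (solvation model based on density) continuum model of acetonitrile, at B3LYP-D3(BJ)/def2-SVP, in electronic energy. For the other solvent, the barrier, counted from the separated molecules, rises by 1.2 kcal/mol on the way from the gas phase into a conductor-like polarizable continuum model of toluene, at B3LYP-D3(BJ)/def2-SVP, in electronic energy. Under its second model, the barrier, counted from the separated molecules, rises by 2.6 kcal/mol on the way from the gas phase into the SMD (solvation model based on density) continuum model of toluene, at B3LYP-D3(BJ)/def2-SVP, in electronic energy.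

Where does the step lead? The step has a -95.6 kcal/mol reaction energy at B3LYP-D3(BJ)/def2-SVP in the gas phase, in electronic energy, between the minima at the two ends of the path. It has a -99.0 kcal/mol reaction energy at ωB97M-V/def2-TZVP//B3LYP-D3(BJ)/def2-SVP in the gas phase, in electronic energy, between the minima at the two ends of the path.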